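Groups at the reacting atoms, as drawn in `N=[C:8]=[CH2:1].[H]/N=[CH:9]\[NH2:3]>>[H]/N=[C:8](/[CH2:1]/[CH:9]=N\[H])[NH2:3]`: C8 carries an imine nitrogen and C1 two hydrogens, C9 carries an imine nitrogen and one hydrogen, and N3 is an amino nitrogen on C9. This step is classed by the bonds that change in it: a carbon-carbon bond forms, a carbon-nitrogen bond forms, a carbon-nitrogen bond breaks and a carbon-carbon double bond becomes a single bond; the other members are steps that start from two molecules, taken from a public data set and computed anew, that share this pattern. The sorting looks at the changing bonds and at which of them share an atom, at nothing beyond in the molecules; the members hold up to 10 non-hydrogen atoms. The molecule holding C8 and C1 is the parent ketenimine, with C8 as its central carbon and C1 as its methylene end. The other molecule is formamidine, and C9 is its one carbon. C1-C9 forms, joining the methylene end of the ketenimine to the carbon of the formamidine. C8-N3 forms and N3-C9 breaks, and the amino group ends up on the central carbon of the former ketenimine. C1-C8 drops to a single bond. At the saddle point the reacting atoms C1, C8, N3 and C9 form a ring of four atoms. New in the product is a chain of three carbons: C1 is a methylene group between C8 and C9, C8 bears the amino group beside its imine nitrogen, and C9 bears C1 in the place of N3. One level throughout, B3LYP-D3(BJ)/def2-SVP, gas phase, geometries and harmonic frequencies included; in this class two molecules meet at the saddle point; each barrier is taken from the separated molecules. To the electronic barrier is added the change in zero-point energy, the energy that a molecule's vibrations keep even at absolute zero. The electronic barrier of this step, 46.0 kcal/mol, becomes 48.3 kcal/mol with zero-point energy: the correction amounts to +2.3 kcal/mol. +1.1 kcal/mol is the median correction over 210 of the class's steps, and +0.3 kcal/mol to +1.9 kcal/mol holds four in five of them; the step told here lies over that range. Adding 1.1 kcal/mol to the electronic barrier of each of these steps gave the one with zero-point energy to within 0.8 kcal/mol in at least four cases in five: the margin to keep. Tried on this step: 46.0 kcal/mol and 1.1 kcal/mol add up to 47.1 kcal/mol; the calculation gives 48.3 kcal/mol: 1.2 kcal/mol off, outside the margin.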